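In `CCC[C:3]1=[CH:5][CH:9]=[CH:4][C@@H:7]1[B:1](C)C>>CCC[C@@:3]1([B:1](C)C)[CH:5]=[CH:9][CH:4]=[CH:7]1` the bond to be made is B1-C3 and the bond to be broken is B1-C7. As drawn, from left to right, this step is a [1,5]-sigmatropic shift of a boryl group around a cyclopentadiene ring. The starting molecule has a five-membered carbon ring made up of C3, C5, C9, C4 and C7. As drawn, that ring holds two double bonds, one between C3 and C5 and one between C9 and C4, and these are linked through the single bond C5-C9. C7 is the one ring carbon with no double bond. It carries one hydrogen and the boron atom B1, and B1 also holds two methyl groups, which gives the boron three bonds, all of them to carbon. C3 is the ring neighbour of C7. It carries a propyl chain and no hydrogen, while C5, C9 and C4 carry one hydrogen each. The boron has to pass from C7 to C3, and the double bonds of the ring have to shift with it. C3-C5 drops to a single bond, and so does C9-C4. C5-C9 rises to a double bond, and so does C7-C4. The two methyl groups stay on B1 and the propyl chain stays on C3. In the product, C3 is the ring carbon with no double bond and bears the propyl chain and the dimethylboryl group side by side, and C7 keeps its hydrogen. On geometries from B3LYP-D3(BJ)/def2-SVP throughout: electronic energies in the gas phase, with barriers from the reactant at its lowest located minimum. The barrier of this step: 8.1 kcal/mol at B3LYP/def2-SVP; 7.4 kcal/mol at B3LYP-D3(BJ)/def2-SVP; the move, -0.7 kcal/mol. Over 38 steps of the class, computed alike, that change has a median of +0.1 kcal/mol; its middle eight tenths run from -0.9 kcal/mol to +0.8 kcal/mol: this step lies inside that span. A small median move, +0.1 kcal/mol: what counts on a next step of this class computed alike is the allowance, 1.0 kcal/mol around the barrier at B3LYP/def2-SVP with the median added: it held in eight of ten or more of these steps. This step's own sum, 8.2 kcal/mol, misses its barrier at B3LYP-D3(BJ)/def2-SVP by 0.8 kcal/mol: within the allowance; with nothing added the two barriers lie 0.7 kcal/mol apart; this step is itself among the 38 steps counted.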